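The groups on the reacting atoms can be read straight off the drawing: `CC(C)[CH2:9][N+:5]#[C-:2]>>CC(C)[CH2:9][C:2]#[N:5]`. As drawn, from left to right, this step is a rearrangement of an isocyanide to a nitrile.

On the left, C9 is a methylene carbon that carries two hydrogens, N5 and one further carbon. That further carbon is a branch point, with one hydrogen and two methyl groups, and the whole substituent is an isobutyl group. N5 bears a formal positive charge and has two neighbours, C9 and C2. C2 bears a formal negative charge and has one neighbour, N5, joined to it by a triple bond. C2 carries no hydrogen and no other group. Neither molecule contains a ring, and three atoms take part in the change: C9, N5 and C2.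

Setting the two sides against each other, one bond breaks and one forms. C9-N5 breaks. C9-C2 forms. The triple bond between the nitrogen and the carbon is drawn on both sides, and the isobutyl group has changed from one end of it to the other. The branch point and its two methyl groups stand unchanged on both sides, and the two molecules are isomers, each with five carbons and one nitrogen. In the product, C2 is bonded to C9 and carries the triple bond to N5, which is now the end of the chain, and both atoms are formally neutral.

Both barriers are electronic energies in the gas phase, counted from the reactant at its lowest located minimum, on geometries from B3LYP-D3(BJ)/def2-SVP. -5.8 kcal/mol: by so much this step's barrier moves from B3LYP-D3(BJ)/def2-SVP, 44.3 kcal/mol, to ωB97M-V/def2-TZVP, 38.5 kcal/mol. Among the 192 steps of its class computed alike the median move is -5.0 kcal/mol; between -5.7 kcal/mol and -4.8 kcal/mol lie eight of ten: this step lies under the lower end of that span. Add the class's median to a barrier at B3LYP-D3(BJ)/def2-SVP: in eight of ten or more of these steps the sum lay within 0.7 kcal/mol of the barrier at ωB97M-V/def2-TZVP; on a next step of the class allow for as much. On this step itself 44.3 kcal/mol with the median added gives 39.3 kcal/mol, 0.8 kcal/mol from the 38.5 kcal/mol at ωB97M-V/def2-TZVP: outside that allowance.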